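Which groups sit on the reacting atoms? The reactant, `CC[C@H:1]([C:2](=O)[CH:8]=[N+:6]=[N-:9])c1ccncc1`, has three carbon atoms in play. C1 carries one hydrogen, an ethyl group and a pyridine ring, and its fourth bond goes to C2. C2 is a carbonyl carbon: it bears the oxygen, has no hydrogen, and stands between C1 and C8. C8 carries one hydrogen and the diazo group, in which N6 is bonded to C8 and N9 is the terminal nitrogen.

What kind of ring is attached? It is a pyridine, six atoms with one nitrogen, and it is joined through the carbon opposite that nitrogen.

What does the drawn reaction do with these atoms? With the labels in place, it reads `CC[C@@H:1](c1ccncc1)[C:2](=O)[CH:8]=[N+:6]=[N-:9]>>CC[C@@H:1](c1ccncc1)[CH:8]=[C:2]=O.[N:6]#[N:9]`.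

As drawn, from left to right, this step is a Wolff rearrangement.

Which bonds form and which break? One bond forms and two break. C1-C2 breaks and C1-C8 forms, a change that takes C1 from the carbonyl carbon to its neighbour. C8-N6 breaks as well, and this cuts the diazo group away from the carbon chain.

What becomes of the two nitrogen atoms? They leave as dinitrogen, `[N:6]#[N:9]`. N6-N9 is drawn double in the reactant and triple in this small molecule. N6 carries a positive formal charge and N9 a negative one in the reactant, and neither product carries a formal charge.

What becomes of C2 and C8? C2-C8 rises to a double bond. C2 keeps its oxygen, and the organic product, `CC[C@H:1]([CH:8]=[C:2]=O)c1ccncc1`, is a ketene with C2 as its central carbon. C8 keeps its hydrogen and is now bonded to C1 and C2.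

What travels with C1? Its hydrogen, the ethyl group and the pyridine ring all stay attached to it, and none of those bonds stands among the bonds that change. In the product, these three groups sit next to the ketene unit, on the carbon bonded to C8.

How far a bond has come means the share that it has made of its change in Wiberg bond order between the path's two ends; energies are electronic, at B3LYP-D3(BJ)/def2-SVP, in the gas phase, counted from the minimum at the reactant end of the path. The step has a barrier of 43.4 kcal/mol and a reaction energy of -22.7 kcal/mol. At the saddle point C1-C8 measures 2.24 Å (bond order 0.16), C1-C2 measures 1.61 Å (bond order 0.77) and C8-N6 measures 2.16 Å (bond order 0.24). There the three forming and breaking bonds have come 39% of their way on the mean; in its class, 90 steps computed alike, the median is 40% and eight of ten lie between 39% and 41%: this step lies at the lower edge of that span. These steps split at their median reaction energy, -23.2 kcal/mol: the more downhill half has its saddle points at a median of 40%, the other half at 40%: in this class the two halves do not part clearly; this step is of the less downhill half. Three classes, computed alike and ordered by their median reaction energies, each with that median and, behind it, the median of how far the bonds have come at its saddle points: a 1,3-dipolar cycloaddition of a nitrile oxide to an alkene, 1,461 steps: -34.6 kcal/mol, 26%; this step's class, 90 steps: -23.2 kcal/mol, 40%; a Diels-Alder reaction of an azine with an alkene, 210 steps: -7.0 kcal/mol, 42%. With the geometries unchanged, a better level, ωB97M-V/def2-TZVP, gives this step a barrier of 33.8 kcal/mol and a reaction energy of -33.6 kcal/mol. At ωB97M-V/def2-TZVP the median reaction energy for this step's class would be about -33 kcal/mol in place of -23.2 kcal/mol. At ωB97M-V/def2-TZVP the median reaction energy for the 1,3-dipolar cycloaddition of a nitrile oxide to an alkene would be about -45 kcal/mol in place of -34.6 kcal/mol. At ωB97M-V/def2-TZVP the median reaction energy for the Diels-Alder reaction of an azine with an alkene would be about -13 kcal/mol in place of -7.0 kcal/mol.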